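Two bonds have to be made in `O=[C:3]=[CH:6]F.CC(C)[CH:1]=[O:2]>>CC(C)[C@H:1]1[C@@H:6](F)[C:3](=O)[O:2]1`: C6-C1 and C3-O2. Nothing is broken outright: C6-C3 drops to a single bond, and C1-O2 drops to a single bond. All four changes belong to the same step.

What does each molecule bring to these bonds? The ketene supplies C3 and C6. C3 stands between the ketene oxygen and C6, with a double bond on either side. C6 carries the fluorine and one hydrogen. The aldehyde supplies C1 and O2, joined by a double bond, and C1 also carries one hydrogen and the isopropyl group.

What is linked to what in the product? C1 is bonded to C6 and O2, and it keeps its hydrogen and its isopropyl group. C6 is bonded to C1 and C3, and it keeps its fluorine and its hydrogen. C3 is bonded to C6 and O2, and it keeps its double bond to the oxygen that came with the ketene. O2 is bonded to C1 and C3.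

What kind of ring is this? Following the bonds round, one passes three carbons and one oxygen before coming back to the start, so the product holds a four-membered ring. The ring oxygen stands next to the carbonyl carbon, which makes the product a cyclic ester.

Does the step create stereocentres? In the product, C1 and C6 each carry four different groups, and neither does in the reactants, so two stereocentres arise. The drawing fixes one configuration at each.

How high is the barrier to this step?

No structure was relaxed in a solvent: each number there rests on single points at the gas-phase geometries and is set against the gas phase; energies are electronic, at B3LYP-D3(BJ)/def2-SVP, the barrier counted from the complex of the two partners; 0.5 kcal/mol or less counts as about the same. The calculation arrives at a barrier of 19.7 kcal/mol in the gas phase. In acetonitrile the conductor-like model lowers the barrier by 1.8 kcal/mol and SMD lowers it by 2.1 kcal/mol. In toluene the conductor-like model lowers the barrier by 0.9 kcal/mol and SMD lowers it by 1.1 kcal/mol. Of the two solvents in the conductor-like model, acetonitrile gives the lower barrier, by 0.9 kcal/mol.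

The charges are IAO charges. As drawn, the labelled atoms are C1 and O2 of the aldehyde and C3 and C6 of the ketene, and at them C6-C1 and C3-O2 form, and C6-C3 and C1-O2 drop to single bonds. The labelled atoms bear 0.17 e less charge, whatever its sign, at the transition state than at the reactant end of the path. In every 100 steps computed alike whose labelled atoms bear over 0.10 e less charge, signs aside, at the transition state, acetonitrile in the conductor-like model lowers the barrier in 31, raises it in 33 and leaves it about the same in 36: this step belongs to the 31 with the lower barrier; in SMD acetonitrile lowers this step's barrier.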